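Which atoms make up the ring in which the bonds change? The drawing of the step has to answer that: `C[CH:6]=[N+:1]=[N-:5].FC(F)(F)c1ccc(C[C:9]#[CH:2])cc1>>C[C@H:6]1[N:1]=[N:5][CH:2]=[C:9]1Cc1ccc(C(F)(F)F)cc1`. In the diazo compound, C6 carries a methyl group and is bonded to N1, and N1 is bonded to the terminal N5. In the alkyne, C9 carries the methylene group that links it to a benzene ring with a trifluoromethyl group, and it is triple-bonded to C2, which bears a hydrogen. Two bonds form, C6-C9 and N5-C2. C6-N1 drops to a single bond, and C9-C2 is drawn as a double bond on the product side. At the saddle point, C6, N1, N5, C2 and C9 are the reacting atoms, and they form a ring of five atoms.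

As drawn, from left to right, this step is a 1,3-dipolar cycloaddition of a diazo compound to an alkyne.

The saddle point and the minima on both sides were optimised at B3LYP-D3(BJ)/def2-SVP in the gas phase, and every other level here is a single point on those geometries. What has to be known, then? How high is the barrier, what do the other levels give for it, and how large is each difference?

One convention comes ahead of any energy: unless the sentence names something else, read every energy as electronic energy at B3LYP-D3(BJ)/def2-SVP in the gas phase and every barrier as measured from the complex of the two partners. The barrier that belongs with the optimisation comes out as a barrier of 18.0 kcal/mol in electronic energy above the complex of the two partners at B3LYP-D3(BJ)/def2-SVP in the gas phase. Now keep the functional and swap the basis set: that single point carries a barrier of 16.8 kcal/mol in electronic energy above the complex of the two partners at B3LYP-D3(BJ)/6-31G(d)//B3LYP-D3(BJ)/def2-SVP in the gas phase. Then keep the basis set and swap the functional, and the calculation arrives at a barrier of 20.5 kcal/mol in electronic energy above the complex of the two partners at ωB97X-D/def2-SVP//B3LYP-D3(BJ)/def2-SVP in the gas phase.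

What about the energy between the two ends of the path? The optimisation's own number is a reaction energy of -49.2 kcal/mol in electronic energy between the minima at the two ends of the path at B3LYP-D3(BJ)/def2-SVP in the gas phase. The swap of basis set brings a reaction energy of -53.1 kcal/mol in electronic energy between the minima at the two ends of the path at B3LYP-D3(BJ)/6-31G(d)//B3LYP-D3(BJ)/def2-SVP in the gas phase. The swap of functional brings a reaction energy of -55.7 kcal/mol in electronic energy between the minima at the two ends of the path at ωB97X-D/def2-SVP//B3LYP-D3(BJ)/def2-SVP in the gas phase.

A sceptic still wants each difference in the barrier stated outright, in the same order. For the basis set, in electronic energy in the gas phase, the change from B3LYP-D3(BJ)/def2-SVP to B3LYP-D3(BJ)/6-31G(d)//B3LYP-D3(BJ)/def2-SVP lowers the barrier, counted from the complex of the two partners, by 1.2 kcal/mol. For the functional, in electronic energy in the gas phase, the change from B3LYP-D3(BJ)/def2-SVP to ωB97X-D/def2-SVP//B3LYP-D3(BJ)/def2-SVP raises the barrier, counted from the complex of the two partners, by 2.5 kcal/mol.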